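I start with what is drawn. Two dienes, `[CH2:8]=[CH:7][C:6](=[CH2:2])Cl` and `[CH2:8]=[CH:7][C:6](=[CH2:2])C`, each meet the same amide, `[CH2:4]=[CH:9]C(=O)NC`. In the amide, the carbonyl group sits on C9, and the other alkene carbon, C4, carries only hydrogens. Two bonds form: C8-C9 and C2-C4. A ring of six atoms closes. C6-C2, C8-C7 and C4-C9 each drop to a single bond. C7-C6 rises to a double bond. Now the group that varies. It stands on C6: chlorine in the chloro member, a methyl group in the methyl member. C6 takes no new partner. Its neighbour C2 takes C4. So the change sits on a reacting atom, right beside a bond that forms. I commit to that picture.

The forecaster reasoned that a methyl group would donate into the diene. That should raise its occupied frontier level and strengthen the interaction with the electron-poor amide. A chlorine could donate through a lone pair, yet its inductive pull should lower every diene level. The forecaster judged that the pull would win against this partner. The chloro diene should then be the poorer nucleophile at both ends. The forecaster concluded that the methyl member would have the lower barrier and expected a real gap between the two.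

Energies are given in electronic energy at ωB97M-V/def2-TZVP//B3LYP-D3(BJ)/def2-SVP in the gas phase, unless something else is named, and a barrier is counted from the separated molecules. The blind forecast that the methyl member would have the lower barrier does not hold: the barrier in electronic energy above the separated molecules at ωB97M-V/def2-TZVP//B3LYP-D3(BJ)/def2-SVP in the gas phase for the chloro member, 16.6 kcal/mol, is lower than that for the methyl member, 18.3 kcal/mol. On the size of the gap, the blind forecast of 1.3 kcal/mol for the gap by which the methyl member would lie below the other, both barriers taken in electronic energy above the separated molecules at ωB97M-V/def2-TZVP//B3LYP-D3(BJ)/def2-SVP in the gas phase, came out 3.0 kcal/mol too large. In the calculation, the barrier in electronic energy above the separated molecules at ωB97M-V/def2-TZVP//B3LYP-D3(BJ)/def2-SVP in the gas phase of the methyl member lies 1.7 kcal/mol above that of the chloro member.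

Now I go to the transition states. I need the scale for bond progress. Bond orders are Wiberg bond orders in the IAO basis, at B3LYP-D3(BJ)/def2-SVP. I take the chloro member and set its two forming bonds against each other. C8-C9 at the transition state of the chloro member, 2.45 Å, is longer than C2-C4, 2.10 Å. At the transition state of the chloro member, C2-C4 is further along than C8-C9. Next I put the same two bonds of the methyl member on the page. C2-C4 at the transition state of the methyl member, 2.10 Å, is shorter than C8-C9, 2.44 Å. Setting the members side by side, the two members are about the same in the C8-C9 distance, the C2-C4 distance, the share of its change in bond order that C8-C9 has made and the share of its change in bond order that C2-C4 has made, all at the transition state. And the place on the path? The transition state is early in both members.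

Where does the step end? The reaction energy in electronic energy between the separate, relaxed molecules of the two sides at ωB97M-V/def2-TZVP//B3LYP-D3(BJ)/def2-SVP in the gas phase for the chloro member, -48.5 kcal/mol, is lower than that for the methyl member, -47.1 kcal/mol. One more pair of barriers remains for me to read, taken on the geometries themselves. The barrier in electronic energy above the separated molecules at B3LYP-D3(BJ)/def2-SVP in the gas phase for the methyl member, 11.5 kcal/mol, is higher than that for the chloro member, 10.2 kcal/mol.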